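I begin with what is drawn. The carbamimidoyl member is `[H]/N=C(/N)[NH:2][C:5](=O)[C:8](=C)C`, and the amino(hydroxy)methyl member is `C=[C:8](C)[C:5](=O)[NH:2]C(N)O`. In each, N2 bears H2 and is bonded to the carbonyl carbon C5. C5 is bonded to C8, and C8 carries a methyl group and a methylene end. On the product side I read propene and an isocyanate. C8-H2 forms. N2-H2 breaks. C5-C8 breaks. The reacting atoms N2, C5, C8 and H2 make a ring of four atoms at the transition state.

What is changed? Only the group on N2. It sits on an atom that gives up a bond, yet none of the group's own atoms takes part. In one member the carbon attached to N2 has a double bond to one nitrogen and a single bond to an amino group. In the other member that carbon is saturated and bears an amino group and a hydroxyl group.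

I note what one would expect from the structures alone. The forecaster reasoned that the saturated group would offer N2 nothing to conjugate with. It thought that the amidine unit would spread out the negative character growing at N2, and that H2 would then come off that nitrogen more readily. The forecaster argued that the emerging isocyanate would be conjugated with the amidine double bond, and that this should stabilise the transition state as well. The forecaster expected the carbamimidoyl member to have the lower barrier, by a margin that it thought would be clear.

Now I need energies, and I fix the convention: unless something else is named, an energy here is an electronic energy at B3LYP-D3/TZVP in the gas phase, and a barrier is counted from the reactant as the data set optimised it on its own. The energies are the RGD1 data set's own, at B3LYP-D3/TZVP; the set assigned each saddle point to its reaction with a trained classifier and reports no path followed from any of them at a DFT level; bond orders and charges are ours, at B3LYP-D3(BJ)/def2-SVP on the data set's geometries. On the ranking, the blind forecast that the carbamimidoyl member would have the lower barrier holds: the barrier in electronic energy at B3LYP-D3/TZVP in the gas phase (above the reactant as the data set optimised it on its own) for the carbamimidoyl member, 68.7 kcal/mol, is lower than that for the amino(hydroxy)methyl member, 82.1 kcal/mol. For the size of the difference between the members, the blind forecast of 3.0 kcal/mol for the gap by which the carbamimidoyl member would lie below the other, both barriers taken in electronic energy at B3LYP-D3/TZVP in the gas phase (above the reactant as the data set optimised it on its own), came out 10.4 kcal/mol too small. I write the difference down plainly: the barrier in electronic energy at B3LYP-D3/TZVP in the gas phase (above the reactant as the data set optimised it on its own) of the amino(hydroxy)methyl member lies 13.4 kcal/mol above that of the carbamimidoyl member.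

Next I look at the two saddle points. One note on terms: charges are IAO charges and bond orders are Wiberg bond orders in the IAO basis, at B3LYP-D3(BJ)/def2-SVP on the data set's geometries. The changed group stands on N2. I ask about N2-H2. The optimised structures have N2-H2 measuring 1.56 Å at the transition state of the carbamimidoyl member and N2-H2 measuring 1.53 Å at the transition state of the amino(hydroxy)methyl member. Then the charge on that atom: the charge on N2 at the transition state of the carbamimidoyl member, -0.44 e, is more positive than that at the transition state of the amino(hydroxy)methyl member, -0.48 e. For the other quantities I take one statement: the two members are about the same in the C8-H2 distance, the C5-C8 distance, the charge on H2, the charge on C5 and the charge on C8, all at the transition state.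

How far has each bond come? In one member, at the transition state of the carbamimidoyl member, C5-C8 is less advanced than N2-H2, and C8-H2 is further along than C5-C8 at the transition state of the carbamimidoyl member. In the other, N2-H2 is further along than C5-C8 at the transition state of the amino(hydroxy)methyl member, and C8-H2 is further along than C5-C8 at the transition state of the amino(hydroxy)methyl member. On position, the transition state is central in both members.

I finish with the product side, where the reaction energy in electronic energy at B3LYP-D3/TZVP in the gas phase (between the molecules of the two sides, each as the data set optimised it on its own) for the amino(hydroxy)methyl member, 20.2 kcal/mol, is higher than that for the carbamimidoyl member, 12.1 kcal/mol.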